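On seeing `[BH3-:7][NH3+:4].CCO[C@H](C)[CH:6]=[O:1]>>[BH2:7][NH2:4].CCO[C@H](C)[CH2:6][OH:1]` the forecaster pictured both hydrogens crossing in one motion, with each of them partway across at the saddle point. As drawn, from left to right, this step is a transfer of two hydrogens from an amine borane to a carbonyl group. Of the two molecules, partner A is `[BH3-:7][NH3+:4]`, which bears H4, N4, B7 and H7, and partner B is `CCO[C@H](C)[CH:6]=[O:1]`, which bears O1 and C6. As drawn, H7 leaves B7 for C6, and H4 leaves N4 for O1. The C6-O1 bond drops to a single bond. The carbon next to C6 bears a methyl group and an ethoxy group, and these two groups stay in place on both sides of the arrow. The products are `BN` and `CCO[C@H](C)CO`.

The forecaster reasoned that the boron-hydrogen bonds of partner A were hydridic and fairly weak. It expected the carbonyl carbon to be electrophilic, so the hydride transfer should be the component further along at the saddle point. The forecaster expected B7-H7 to be stretched there while the new carbon-hydrogen bond was still long. The proton on nitrogen was thought to trail, because the carbonyl oxygen should become strongly basic only once the hydride had begun to arrive. The forecaster expected the forming H4-O1 distance to stay long for that reason.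

The substrate came next in the reasoning. The forecaster judged an aldehyde to be a good hydride acceptor, and it argued that the neighbouring ether oxygen should make the carbonyl carbon slightly more electrophilic. Both effects should take a little off the barrier. The forecaster reasoned that the strong new bonds would make the step release energy and would pull the saddle point toward the reactant side, but it concluded that the substantial hydride movement would keep the transition state central.

Now the calculation. For the energies that come next, energies are given in electronic energy at ωB97M-V/def2-TZVP//B3LYP-D3(BJ)/def2-SVP in the gas phase, unless something else is named, and a barrier is counted from the separated molecules. Across the step the calculation finds a reaction energy in electronic energy between the separate, relaxed molecules of the two sides at ωB97M-V/def2-TZVP//B3LYP-D3(BJ)/def2-SVP in the gas phase that comes to -27.2 kcal/mol. The climb to the saddle point comes out as a 2.9 kcal/mol barrier in electronic energy above the separated molecules at ωB97M-V/def2-TZVP//B3LYP-D3(BJ)/def2-SVP in the gas phase. The blind forecast of 23.0 kcal/mol for the barrier in electronic energy above the separated molecules at ωB97M-V/def2-TZVP//B3LYP-D3(BJ)/def2-SVP in the gas phase was 20.1 kcal/mol too high.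

Reshaping the two molecules has its price, and the electronic distortion energy of partner B at B3LYP-D3(BJ)/def2-SVP in the gas phase, 12.4 kcal/mol, is smaller than that of partner A, 17.5 kcal/mol. Once so reshaped, the two meet with an electronic interaction energy of -33.3 kcal/mol between the two distorted partners at the transition state at B3LYP-D3(BJ)/def2-SVP in the gas phase. On the orbital side, the gap from the HOMO of partner A to the LUMO of partner B at B3LYP-D3(BJ)/def2-SVP, 6.5 eV, is smaller than the gap from the HOMO of partner B to the LUMO of partner A at B3LYP-D3(BJ)/def2-SVP, 7.2 eV.

The geometry of the saddle point can be read one atom at a time. On the boron side the path runs from B7-H7 at 1.23 Å at the reactant end of the path to B7-H7 at 1.35 Å at the transition state. The forecast of 1.38 Å for B7-H7 was 0.03 Å too long, which counts as a hit. Reading back from the product end, the oxygen side shows H4-O1 at 0.97 Å at the product end of the path and H4-O1 at 1.38 Å at the transition state. The forecast of 1.45 Å for H4-O1 was 0.07 Å too long, which counts as a hit. The nitrogen side runs from H4-N4 at 1.03 Å at the reactant end of the path to H4-N4 at 1.14 Å at the transition state. Reading back in the same way, the carbon side shows H7-C6 at 1.11 Å at the product end of the path and H7-C6 at 1.42 Å at the transition state.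

Lengths alone leave open how far each bond has come, and the next measure is the bond order. Charges are IAO charges and bond orders are Wiberg bond orders in the IAO basis, at B3LYP-D3(BJ)/def2-SVP. Of the two bonds that break, the bond order of B7-H7 at the transition state, 0.54, is smaller than that of H4-N4, 0.62. Of the two bonds that form, the bond order of H7-C6 at the transition state, 0.39, is larger than that of H4-O1, 0.28. For H7, B7-H7 has made 45% of its change in bond order at the transition state, and H7-C6 has made 42% of its change in bond order. For H4, H4-N4 has made 27% of its change in bond order, and H4-O1 has made 27% of its change in bond order. The heavy atoms carry their own changes, and the optimised structure has a C6-O1 bond order of 1.40 and a B7-N4 bond order of 0.90. Charge crosses as well: partner A has given up 0.25 e of charge at the transition state, and partner B has taken up 0.25 e of charge at the transition state. For the transition state as a whole, on average the four forming and breaking bonds stand at 35% of their change in bond order at the transition state, and the optimised structure has a synchronicity of 0.85 at the transition state. The blind forecast that the transition state would be central does not hold: the transition state is early.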